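Start with what sits on the reacting atoms in `[CH:4]#[N+:3][NH-:9].C[CH:8]=[O:5]>>C[C@@H:8]1[NH:9][N:3]=[CH:4][O:5]1`: one hydrogen on C4, one hydrogen on N9, and on C8 a methyl group and a hydrogen. As drawn, from left to right, this step is a 1,3-dipolar cycloaddition of a nitrile imine to a carbonyl group.

What are the two molecules? You have `[CH:4]#[N+:3][NH-:9]`, a chain of three heavy atoms, with C4 at one end, N9 at the other and N3 in the middle. C4 is joined to N3 by a triple bond, N3 bears the formal positive charge and N9 the formal negative charge. Those two hydrogens are its only substituents. The partner, `C[CH:8]=[O:5]`, is acetaldehyde: C8 is the carbonyl carbon and O5 the carbonyl oxygen, with a double bond between them.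

Which atoms meet? Read the labels across the arrow. Two bonds form: C4-O5 joins the carbon end of the chain to the carbonyl oxygen, and N9-C8 joins the nitrogen end to the carbonyl carbon. O5-C8 drops to a single bond. C4-N3, a triple bond on the left of the arrow, stands as a double bond on the right. Does any bond break outright? None does, and each hydrogen stays on the atom that carried it.

What is new in the product? In `C[C@@H:8]1[NH:9][N:3]=[CH:4][O:5]1` the two molecules have become one five-membered ring of C8, N9, N3, C4 and O5, neutral as drawn, and C8 is now a stereocentre bearing O5 and N9 beside its methyl group and hydrogen.

On geometries from B3LYP-D3(BJ)/def2-SVP throughout: electronic energies in the gas phase, with barriers from the separated molecules. This step's barrier reads 5.9 kcal/mol at B3LYP-D3(BJ)/def2-SVP and 8.1 kcal/mol at B3LYP-D3(BJ)/def2-TZVP, a move by +2.2 kcal/mol. In its class, 39 steps computed alike, the same change comes to +2.9 kcal/mol in the median and to between +2.4 kcal/mol and +4.7 kcal/mol in eight of ten: this step lies under the lower end of that span. Add the class's median to a barrier at B3LYP-D3(BJ)/def2-SVP: in eight of ten or more of these steps the sum lay within 1.8 kcal/mol of the barrier at B3LYP-D3(BJ)/def2-TZVP; on a next step of the class allow for as much. For this step the sum is 8.8 kcal/mol and the barrier at B3LYP-D3(BJ)/def2-TZVP 8.1 kcal/mol: 0.7 kcal/mol apart, within the allowance; that allowance is the span's longer side: a step can lie beyond the nearer end of the span and within the allowance; without the median added the miss is 2.2 kcal/mol; this step is itself among the 39 steps counted.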